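Let us put the drawn structures on the board: `c1c(c(ccc1OC)C(=O)/[CH:2]=[CH:5]/c1c(CN(C)C)ccc(-c2ccccc2)c1)F.[CH:8]1=[CH:9]C[CH:7]=[CH:1]1>>c1(c(cc(cc1)-c1ccccc1)[C@@H:5]1[C@H:2]([C@@H:9]2C[C@H:7]1[CH:1]=[CH:8]2)C(=O)c1ccc(cc1F)OC)CN(C)C`. On the left stands the substrate. Its alkene carbons are C2 and C5, with C2 bonded to the carbonyl carbon and C5 bonded to an aryl ring that bears a phenyl group and a dimethylaminomethyl group. Beside it stands the cyclopentadiene, whose diene runs C7, C1, C8, C9. We compare the two sides of the arrow and see what must change. C5-C7 forms and C2-C9 forms. C2-C5 becomes single, C7-C1 becomes single and C8-C9 falls to a single bond, while C1-C8 rises to a double bond.

The reaction is a Diels-Alder reaction.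

The forecaster was shown the drawings, the changing bonds, the method and what was asked, but no number. The forecaster reasoned that the carbonyl group would lower the acceptor orbital of the alkene and put its largest coefficient on C5. C5-C7 should then be the shorter of the two forming bonds at the saddle point, with some charge flowing from the diene into the enone. The forecaster thought that the aryl ring on C5 would have to twist as that carbon pyramidalized, and that the lost conjugation should moderate the gap between the two lengths and raise the barrier. It reasoned that conjugation on both sides of the alkene would make it a poorer dienophile than a simple enone. The forecaster judged that the attraction between the two partners would be partly lost at the saddle point. In the gas phase and with no catalyst, nothing would stabilize the polarization, and that should keep the barrier up.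

Now we need heights, and for those a convention: barriers are counted from the two partners' complex, as gas-phase electronic energy. The energies and structures rest on the neural network potential OrbMol v2. The potential mimics ωB97M-V with def2-TZVPD. A small network taught on similar steps at the potential's target DFT level corrected geometries and energies alike.

We take the climb now, and the calculation arrives at a 19.2 kcal/mol barrier. The blind guess of 21.0 kcal/mol for the barrier was 1.8 kcal/mol too high. Beside it on the board goes a -19.6 kcal/mol reaction energy between the minima at either end. A single conformer and arrangement of the partners was followed, and a lower one is not ruled out.

Now the saddle point itself. GFN2-xTB gave the Wiberg bond orders and the charges. The two new bonds show a C5-C7 bond order of 0.40 at the saddle and a C2-C9 bond order of 0.24. The old alkene bond carries a C2-C5 bond order of 1.39. Around the diene we write down a C7-C1 bond order of 1.41, a C1-C8 bond order of 1.40 and a C8-C9 bond order of 1.50.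

We turn to distances, with the product as our yardstick: it has a C5-C7 length of 1.57 Å at the path's product end and C2-C9 at 1.57 Å at the path's product end. The computed saddle point shows C5-C7 of length 2.06 Å. The forecast of 2.13 Å for C5-C7 was 0.07 Å too long. The other new bond comes in with a C2-C9 distance of 2.37 Å in the transition state. The guess of 2.38 Å for C2-C9 was 0.01 Å too long. The carbonyl group on the alkene lies under the diene (endo), and the other approach is not told here.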